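Student: Which number should I quote as the barrier of this reaction?

Tutor: Let us start with the drawing, because the answer depends on what we are counting: `CO/[CH:3]=[CH:1]\[CH:2]=[CH2:9].CN(C)C(=O)[C:5]#[CH:7]>>CO[C@H:3]1[CH:1]=[CH:2][CH2:9][C:5](C(=O)N(C)C)=[CH:7]1`. A methoxy group sits on C3, at one end of the chain C3, C1, C2, C9, and the other end, C9, is a bare methylene end. On the alkyne, the dimethylamide group sits on C5, and C7 carries one hydrogen. Two bonds form, C9-C5 and C3-C7, and they close a six-membered ring. C2-C1 rises to a double bond and C5-C7 drops from a triple to a double bond, while C9-C2 drops to a single bond, and so does C1-C3.

As drawn, from left to right, this step is a Diels-Alder reaction with an alkyne as the dienophile. Turning an acyl group about its bond to the alkyne carbon can give more than one saddle point, and only one of them is given here, so its barrier is not shown to be the lowest; a check of eight reactions of amide, aldehyde, trifluoromethyl ketone and diester alkynes (b3lyp-d3bj with def2-svp, up to five starts each) found two to four, the two lowest about the same in height on six, close on two.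

Before any calculation, what could be said from the structures alone? One would expect the methoxy diene and the carbonyl-bearing alkyne to make a well-matched pair. The forecaster reasoned that this pairing should bring the barrier below that of an unactivated diene and alkyne. An amide was thought to be a weaker acceptor than an ester or an aldehyde. The forecaster assumed that an alkyne would react a little more sluggishly than an alkene because the dienophile would have to bend. The forecaster expected more energy to be released than in the alkene case because the alkyne pi bond would be weak.

Now we can put numbers on the step. For everything below, the level is ωB97M-V/def2-TZVP//B3LYP-D3(BJ)/def2-SVP in the gas phase, the energies are given in electronic energy and a barrier is counted from the separated molecules, unless something else is named. The calculation gives a 21.7 kcal/mol barrier at ωB97M-V/def2-TZVP//B3LYP-D3(BJ)/def2-SVP in the gas phase, in electronic energy, above the separated molecules. The blind forecast of 19.0 kcal/mol for the barrier in electronic energy above the separated molecules at ωB97M-V/def2-TZVP//B3LYP-D3(BJ)/def2-SVP in the gas phase came out 2.7 kcal/mol too low.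

That value is one of several for the same saddle point, so let us walk through the kinds of energy, beginning from the bare electronic energy. Adding the zero-point energy brings us to a 22.9 kcal/mol barrier at ωB97M-V/def2-TZVP//B3LYP-D3(BJ)/def2-SVP in the gas phase, in electronic energy with zero-point energy, above the separated molecules.

The enthalpy of activation is the heat content of the transition state minus that of the reactants, with zero-point and thermal energy included. Next comes a 22.1 kcal/mol barrier at ωB97M-V/def2-TZVP//B3LYP-D3(BJ)/def2-SVP in the gas phase, in enthalpy, above the separated molecules.

Moving on to free energy, we reach a 36.6 kcal/mol barrier at ωB97M-V/def2-TZVP//B3LYP-D3(BJ)/def2-SVP in the gas phase, in free energy (harmonic, 1 atm), above the separated molecules. Treating the low modes separately yields a 37.2 kcal/mol barrier at ωB97M-V/def2-TZVP//B3LYP-D3(BJ)/def2-SVP in the gas phase, in free energy (low modes after Grimme, 1 atm), above the separated molecules. Changing the standard state, we arrive at a 34.7 kcal/mol barrier at ωB97M-V/def2-TZVP//B3LYP-D3(BJ)/def2-SVP in the gas phase, in free energy (harmonic, 1 M), above the separated molecules. With both changes made, the value is a 35.3 kcal/mol barrier at ωB97M-V/def2-TZVP//B3LYP-D3(BJ)/def2-SVP in the gas phase, in free energy (low modes after Grimme, 1 M), above the separated molecules.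

Every barrier so far starts from the separated molecules. The two partners also form a complex at the reactant end of the path, and that minimum is a starting point of its own. Counting from the complex, the calculation arrives at a 28.0 kcal/mol barrier at ωB97M-V/def2-TZVP//B3LYP-D3(BJ)/def2-SVP in the gas phase, in electronic energy, above the complex of the two partners. The same starting point in free energy carries a 30.8 kcal/mol barrier at ωB97M-V/def2-TZVP//B3LYP-D3(BJ)/def2-SVP in the gas phase, in free energy (harmonic, 1 M), above the complex of the two partners.

Now set the two starting points directly side by side. Counted from the complex of the two partners the barrier in electronic energy at B3LYP-D3(BJ)/def2-SVP in the gas phase is 8.4 kcal/mol higher than counted from the separated molecules. The depth of the complex is no sharp number here: in a double-zeta basis close partners borrow each other's basis functions, and that lowers both the complex and the transition state by a few kcal/mol against the separated molecules.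

So when you quote a barrier, name its kind of energy and its starting point with it. Last, let us see where the step leads.

The step carries a -61.0 kcal/mol reaction energy at ωB97M-V/def2-TZVP//B3LYP-D3(BJ)/def2-SVP in the gas phase, in electronic energy, between the separate, relaxed molecules of the two sides. The blind forecast of -45.0 kcal/mol for the reaction energy in electronic energy between the separate, relaxed molecules of the two sides at ωB97M-V/def2-TZVP//B3LYP-D3(BJ)/def2-SVP in the gas phase came out 16.0 kcal/mol too high. The path shows a -53.7 kcal/mol reaction energy at ωB97M-V/def2-TZVP//B3LYP-D3(BJ)/def2-SVP in the gas phase, in electronic energy, between the minima at the two ends of the path. The calculation also holds a -51.6 kcal/mol reaction energy at B3LYP-D3(BJ)/def2-SVP in the gas phase, in electronic energy, between the minima at the two ends of the path.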